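How far does the barrier of this step differ from one level of theory to another?

Let us begin with the ring of atoms in which the bonds change: in the step `C=[C:5]=[NH:1].C=[C:2]([O:4]C)[CH3:6]>>C=[C:5]([NH2:1])[O:4]C.C=[C:2]=[CH2:6]`, the reacting atoms N1, C5, O4, C2, C6 and H6 form a ring of six atoms at the saddle point.

Before any number, walk round that ring with the structures in front of you. In `C=[C:2]([CH3:6])[O:4]C`, C2 carries the methoxy oxygen O4, a methylene end and the methyl carbon C6, and H6 is one of the hydrogens on C6. In `C=[C:5]=[NH:1]`, C5 stands between a methylene end and N1, and N1 carries one hydrogen. Two bonds form, H6-N1 and O4-C5. Two bonds break, C6-H6 and C2-O4. C6-C2 rises to a double bond, and N1-C5 drops to a single bond. The methoxy group thus ends up on C5 in `C=[C:5]([NH2:1])[O:4]C`, where N1 now carries two hydrogens, and C2 in `C=C=C` has a double bond to each of its two carbon neighbours.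

Now to your question. The saddle point and the minima on both sides were optimised at B3LYP-D3(BJ)/def2-SVP. The other two levels, M06-2X/def2-TZVP and ωB97M-V/def2-TZVP, are single points on those geometries: each evaluates the energy anew and leaves the atoms where they are. What does each of these two levels do to the barrier? How high is the barrier then at each level? And what becomes of the reaction energy?

One convention first: unless something else is named, an energy here is an electronic energy at B3LYP-D3(BJ)/def2-SVP in the gas phase, and a barrier is counted from the separated molecules.

Take the shifts before the barriers. Set against B3LYP-D3(BJ)/def2-SVP, M06-2X/def2-TZVP//B3LYP-D3(BJ)/def2-SVP raises the barrier, counted from the separated molecules, by 5.5 kcal/mol, both in electronic energy in the gas phase. For the second single-point level, set against B3LYP-D3(BJ)/def2-SVP, ωB97M-V/def2-TZVP//B3LYP-D3(BJ)/def2-SVP raises the barrier, counted from the separated molecules, by 6.3 kcal/mol, both in electronic energy in the gas phase.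

With the shifts in hand, here are the barriers themselves: the barrier in electronic energy above the separated molecules in the gas phase, always with the saddle point and the minima on both sides as optimised at B3LYP-D3(BJ)/def2-SVP, comes to 60.7 kcal/mol at B3LYP-D3(BJ)/def2-SVP, 66.2 kcal/mol at M06-2X/def2-TZVP and 67.1 kcal/mol at ωB97M-V/def2-TZVP.

The reaction energies deserve a separate look, with the two sides of the step taken as relaxed molecules. The geometry's own level has a 9.1 kcal/mol reaction energy in electronic energy between the separate, relaxed molecules of the two sides at B3LYP-D3(BJ)/def2-SVP in the gas phase. Next comes an 8.5 kcal/mol reaction energy in electronic energy between the separate, relaxed molecules of the two sides at M06-2X/def2-TZVP//B3LYP-D3(BJ)/def2-SVP in the gas phase, and the third entry is an 8.8 kcal/mol reaction energy in electronic energy between the separate, relaxed molecules of the two sides at ωB97M-V/def2-TZVP//B3LYP-D3(BJ)/def2-SVP in the gas phase.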